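On seeing `[H]/[N:1]=[C:8](\OCC=C)[CH2:7][CH3:9]`, the forecaster thought of a fragmentation in which a hydrogen of the ethyl group migrates to nitrogen while ethylene departs. The drawn structures set out the bookkeeping. H9 sits on the terminal carbon C9, and C9 is joined through C7 to C8, the carbon that also bears the imine nitrogen N1 and the allyloxy oxygen. In the step, N1-H9 forms, C9-H9 breaks and C7-C8 breaks, and the fragments are `C=CC/[O+]=[C-:8]\[NH2:1]` and `C=C`. After the step C8 keeps only two neighbours, the amino nitrogen and the oxygen, and it is drawn with a formal negative charge next to a formally positive oxygen.

The forecaster reasoned that delivery of H9 to a nitrogen already doubly bonded to C8 would leave C8 as a carbene centre. It reasoned that lone pairs on both heteroatoms would stabilise this centre, but that the fragment should still be much less stable than a product with normal valences. The step was therefore expected to cost a great deal of energy, and the forecaster inferred that the transition state would lie late on the path. A late arrangement should have the bond from carbon to hydrogen largely broken and the bond from nitrogen to hydrogen largely made, so H9 was expected to stand closer to N1 than to C9. For the barrier, the forecaster argued that loss of ethylene from an ethyl group should already be demanding because a carbon-carbon single bond has to be broken. It reasoned that making a carbene would add to this cost, and that the heteroatom stabilisation would return only part of it. The allyl group was thought to be a spectator.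

Now the calculation, beginning with geometry. At the saddle point the reacting atoms N1, C8, C7, C9 and H9 form a ring of five atoms. The bond to be made starts the comparison: the optimised structure has N1-H9 at 1.12 Å at the transition state, against N1-H9 at 1.02 Å at the product end of the path. For this distance, the blind forecast of 1.28 Å for N1-H9 at the transition state was 0.16 Å too long. The bond that gives up the hydrogen begins as C9-H9 at 1.10 Å at the reactant end of the path and is found as C9-H9 at 1.73 Å at the transition state. The forecast of 1.42 Å for C9-H9 was 0.31 Å too short. The carbon-carbon bond that holds the ethyl group appears with C7-C8 at 1.51 Å at the reactant end of the path and C7-C8 at 2.08 Å at the transition state.

How far has each bond come at this point? In what comes next, by bond order is meant the Wiberg bond order in the IAO basis, by charge the IAO charge, at B3LYP-D3(BJ)/def2-SVP. On this measure N1-H9 has covered 75% of the way to its product bond order at the transition state, and C9-H9 has covered 79% of the way to its product bond order. For the carbon-carbon bond, C7-C8 has covered 55% of the way to its product bond order. The hydrogen transfer is described by two further findings: along the path C9-H9 and N1-H9 change together, and the path runs in one stage. Averaged over the ring, the three forming and breaking bonds have made 70% of their change in bond order on average at the transition state. On the place of the saddle point along the path, the blind forecast that the transition state would be late holds: the transition state is late.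

The migrating hydrogen and its carbon also change in charge. The analysis assigns 0.14 e on H9 at the reactant end of the path and 0.25 e on H9 at the transition state. C9 carries -0.38 e on C9 at the reactant end of the path and -0.52 e on C9 at the transition state.

Only the energies remain, and energies are given in electronic energy at ωB97M-V/def2-TZVP//B3LYP-D3(BJ)/def2-SVP in the gas phase, unless something else is named, and a barrier is counted from the minimum at the reactant end of the path. Between the two end points the calculation finds a reaction energy in electronic energy between the minima at the two ends of the path at ωB97M-V/def2-TZVP//B3LYP-D3(BJ)/def2-SVP in the gas phase that comes to 57.6 kcal/mol. The climb to the saddle point comes out as a barrier of 78.4 kcal/mol in electronic energy above the minimum at the reactant end of the path at ωB97M-V/def2-TZVP//B3LYP-D3(BJ)/def2-SVP in the gas phase. Set against this value, the blind forecast of 55.0 kcal/mol for the barrier in electronic energy above the minimum at the reactant end of the path at ωB97M-V/def2-TZVP//B3LYP-D3(BJ)/def2-SVP in the gas phase was 23.4 kcal/mol too low.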